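`FC(F)(F)[C:8]([CH:6]=[CH2:2])=[CH2:1].COC(=O)[C:7](Br)=[CH2:3]`

Six atoms make up the ring in which the bonds change at the transition state: C1, C8, C6 and C2 of the diene `FC(F)(F)[C:8]([CH:6]=[CH2:2])=[CH2:1]`, and C3 and C7 of the dienophile `COC(=O)[C:7](Br)=[CH2:3]`. The diene carries its trifluoromethyl group on C8. The dienophile carries bromine and a methoxycarbonyl group on C7. Nothing in these drawings alone decides which end of the diene meets which end of the dienophile, and the two molecules can pair up in two ways.

In the para pairing, `FC(F)(F)[C:8]([CH:6]=[CH2:2])=[CH2:1].COC(=O)[C:7](Br)=[CH2:3]>>COC(=O)[C@@:7]1(Br)[CH2:2][CH:6]=[C:8](C(F)(F)F)[CH2:1][CH2:3]1`, C2-C7 and C1-C3 form. In the meta pairing, `FC(F)(F)[C:8]([CH:6]=[CH2:2])=[CH2:1].COC(=O)[C:7](Br)=[CH2:3]>>COC(=O)[C@:7]1(Br)[CH2:1][C:8](C(F)(F)F)=[CH:6][CH2:2][CH2:3]1`, C2-C3 and C1-C7 form. In both pairings C6-C8 rises to a double bond, while C2-C6, C8-C1 and C3-C7 each drop to a single bond. Each pairing then comes under two names, endo and exo, which refer to the methoxycarbonyl group. That makes four paths to examine: endo para, exo para, exo meta and endo meta.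

A careful reader needs three things before saying anything about these paths. How far apart are the atoms of each new bond at the transition state? Has one new bond come further than the other? How high does each transition state lie?

Geometry comes before any talk of progress. The bond orders are of Wiberg's kind, in the IAO basis and the charges are IAO charges, at B3LYP-D3(BJ)/def2-SVP. In the para pairing the optimised structures show 2.57 Å for C2-C7 and 2.05 Å for C1-C3 at the transition state of the endo para path, and 2.56 Å for C2-C7 and 2.05 Å for C1-C3 at the transition state of the exo para path. The meta pairing has 2.09 Å for C2-C3 and 2.47 Å for C1-C7 at the transition state of the exo meta path, and 2.10 Å for C2-C3 and 2.48 Å for C1-C7 at the transition state of the endo meta path.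

Distances carry no energy, and the heights still have to be established. What follows is electronic energy at ωB97M-V/def2-TZVP on geometries from B3LYP-D3(BJ)/def2-SVP in the gas phase wherever nothing else is named, with each barrier counted from the separated molecules. In the para pairing the calculation arrives at a 15.7 kcal/mol barrier in electronic energy above the separated molecules at ωB97M-V/def2-TZVP//B3LYP-D3(BJ)/def2-SVP in the gas phase on the endo para path. The same pairing also has a 16.2 kcal/mol barrier in electronic energy above the separated molecules at ωB97M-V/def2-TZVP//B3LYP-D3(BJ)/def2-SVP in the gas phase on the exo para path. The meta pairing shows a 16.1 kcal/mol barrier in electronic energy above the separated molecules at ωB97M-V/def2-TZVP//B3LYP-D3(BJ)/def2-SVP in the gas phase on the exo meta path. Its other member comes to a 14.7 kcal/mol barrier in electronic energy above the separated molecules at ωB97M-V/def2-TZVP//B3LYP-D3(BJ)/def2-SVP in the gas phase on the endo meta path. The series as a whole spans a range of 1.5 kcal/mol between the lowest and the highest value of the barrier in electronic energy above the separated molecules at ωB97M-V/def2-TZVP//B3LYP-D3(BJ)/def2-SVP in the gas phase in the series.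

Do these heights separate the two endo paths? The barrier in electronic energy above the separated molecules at ωB97M-V/def2-TZVP//B3LYP-D3(BJ)/def2-SVP in the gas phase of the endo meta path and that of the endo para path lie 1.0 kcal/mol apart, which counts as about the same. The endo meta path and the endo para path lie too close to name a winner.

What about the two exo paths? The barrier in electronic energy above the separated molecules at ωB97M-V/def2-TZVP//B3LYP-D3(BJ)/def2-SVP in the gas phase on the exo para path, 16.2 kcal/mol, and that on the exo meta path, 16.1 kcal/mol, are about the same. How do they stand against the endo meta path? From the endo meta path to the exo meta path the barrier in electronic energy above the separated molecules at ωB97M-V/def2-TZVP//B3LYP-D3(BJ)/def2-SVP in the gas phase goes up by 1.4 kcal/mol, from 14.7 kcal/mol to 16.1 kcal/mol. For the other exo path, from the endo meta path to the exo para path the barrier in electronic energy above the separated molecules at ωB97M-V/def2-TZVP//B3LYP-D3(BJ)/def2-SVP in the gas phase goes up by 1.5 kcal/mol, from 14.7 kcal/mol to 16.2 kcal/mol.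

Do the products tell the paths apart? In rising order of the reaction energy in electronic energy between the separate, relaxed molecules of the two sides at ωB97M-V/def2-TZVP//B3LYP-D3(BJ)/def2-SVP in the gas phase: the endo meta path, -53.6 kcal/mol, and the exo meta path, -53.6 kcal/mol, and the endo para path, -53.3 kcal/mol, and the exo para path, -53.3 kcal/mol, about the same.

Now the question left open by the distances: which new bond has come further on each path? At the transition state of the endo para path, C1-C3 is further along than C2-C7, and C1-C3 is further along than C2-C7 at the transition state of the exo para path. C2-C3 is further along than C1-C7 at the transition state of the exo meta path, and C2-C3 is further along than C1-C7 at the transition state of the endo meta path.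

Does the atom that bears the bromine look different in the two endo paths? The calculation has a charge of -0.12 e on C7 at the transition state of the endo para path, beside a charge of -0.13 e on C7 at the transition state of the endo meta path.

One question remains: where on the way from the separated molecules to the ring does each saddle point stand? The transition state is early in all four paths.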